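`F[C:9]F.CO[C:5]1=[CH:7]CCC1=O>>CO[C@@:5]12C(=O)CC[C@@H:7]1[C:9]2(F)F`

`F[C:9]F.C[C:5]1=[CH:7]CCC1=O>>C[C@:5]12C(=O)CC[C@H:7]1[C:9]2(F)F`

Taken from left to right as drawn, each of the two reactions is an addition of a singlet carbene to an alkene (cyclopropanation).

The methoxy member and the methyl member have the same carbene on the left-hand side: a single carbon, C9, with two fluorines on it. Beside it stands a ketone built on a five-membered ring, with one double bond in the ring. That double bond is C5-C7; C5 is attached to the carbonyl carbon, and C7 carries one hydrogen. The right-hand side of each reaction is a single molecule, in which the five-membered ring shares an edge with a three-membered ring. That new ring is made up of C5, C7 and C9. C9-C5 and C9-C7 are the new bonds, and neither stands on the left-hand side. No bond breaks, and C5-C7 drops to a single bond. The one group that changes is the substituent on C5. The methoxy member has a methoxy group there, attached through its oxygen; the methyl member has a methyl group, attached through its carbon. On the left-hand side this group stands on a carbon of the double bond, and on the right-hand side on a carbon shared by both rings. On each side it stands directly on C5, one of the atoms whose bonds change.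

A reaction energy is, for both members, the difference between the separate, relaxed molecules of the two sides, left-hand side subtracted from right-hand side; the four numbers rest on the structures optimised in the gas phase; the four reaction energies are electronic energies, computed at B3LYP-D3(BJ)/def2-SVP; lower means further towards the negative; at 1.0 kcal/mol or less apart, two reaction energies are too close to call. Taken in the gas phase, the reaction energy is -45.7 kcal/mol in the methoxy member's case and -50.4 kcal/mol in the methyl member's, so that the methyl member lies 4.7 kcal/mol lower. In a conductor-like polarizable continuum model of acetonitrile the reaction energy of the methoxy member is -43.1 kcal/mol and that of the methyl member -49.2 kcal/mol: a difference of 6.1 kcal/mol, and the methyl member lies lower. On paper, the methyl member's reaction forwards and the methoxy member's backwards add up to an exchange, whose energy is the methyl member's reaction energy less the methoxy member's. On going from the gas phase to the conductor-like model of acetonitrile the reaction energy of the methoxy member shifts by +2.6 kcal/mol, the one of the methyl member by +1.2 kcal/mol; the difference was -4.7 kcal/mol and becomes -6.1 kcal/mol: a change of 1.4 kcal/mol. For this class the count runs over 108 pairs, which draw on 79 reactions: this change of medium shifts a reaction energy by 0.4 kcal/mol and the difference within a pair by 0.2 kcal/mol, median sizes; in eight pairs out of ten the difference changes by at most 0.5 kcal/mol; for the 67 pairs that can be ranked in the gas phase, the ranking in the conductor-like model of acetonitrile is the same in 66, reversed in none and too close to call in 1; this pair was itself counted for the class. On a further pair from this class, the difference in the conductor-like model of acetonitrile can be put equal to the one in the gas phase, a rule that is off by 0.5 kcal/mol or less eight times out of ten; of the 67 ranked pairs the ranking survives in 66; a difference changes by 0.2 kcal/mol in the median, a reaction energy on its own shifts by 0.4 kcal/mol: at least twice as much; the counts compare one setting with the other and give no verdict on the continuum model. This pair: a change of 1.4 kcal/mol in the difference, outside the 0.5 kcal/mol that covers eight pairs in ten; in the gas phase as in the conductor-like model of acetonitrile, the lower reaction energy belongs to the methyl member.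

How often such an estimate holds was counted on some computed cases of the class; for further cases it may hold less often.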